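`CO[c:5]1[cH:7][cH:9]o[cH:8]1.COC[CH:2]=[O:1]`

Two bonds have to be made, C8-C2 and C9-O1, and none is broken outright. In the same step C2-O1, C8-C5 and C7-C9 each drop to a single bond, while C5-C7 rises to a double bond.

One molecule is the furan `CO[c:5]1[cH:7][cH:9]o[cH:8]1`, a five-membered ring of one oxygen and four carbons. C8 and C9 are the two carbons bonded to the ring oxygen, and C5 and C7 are the two carbons between them. C5 carries a methoxy group, and C7, C8 and C9 each carry one hydrogen. C8 therefore stands directly next to the methoxy-bearing carbon, whereas C7 separates C9 from it.

The other molecule is methoxyacetaldehyde, `COC[CH:2]=[O:1]`. C2 is its carbonyl carbon and O1 its carbonyl oxygen. C2 carries one hydrogen and a methoxymethyl group.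

The path treated here is the exo one, and at its transition state the reacting atoms form a ring of six atoms: C2, C8, C5, C7, C9 and O1.

The product, `COC[C@@H:2]1[C@@H:8]2O[C@@H:9]([CH:7]=[C:5]2OC)[O:1]1`, is bicyclic. C8 and C9 are its bridgeheads, and three bridges join them: the former furan oxygen alone, the pair C5 and C7, and the pair C2 and O1. The methoxy group stays on C5, which is now one end of the single remaining double bond, with C7 at the other end. The methoxymethyl group stays on C2, now a ring carbon bonded to C8 and O1 and still carrying its hydrogen. C8 and C9 each keep their hydrogen, and C9 now carries two oxygens, O1 and the former furan oxygen.

A card of this reaction's class is counted over 32 reactions that we have computed ourselves, each with a path that joins its two ends; each is, as drawn, a hetero-Diels-Alder reaction of a diene with a heterodienophile; all of them are computed here along the path that takes the exo approach, and pair a furan with an aliphatic aldehyde. The level is ωB97M-V/def2-TZVP//B3LYP-D3(BJ)/def2-SVP in the gas phase, the energies are electronic, and a barrier counts from the separated molecules. The card's barriers have a median of 26.4 kcal/mol; eight of ten lie between 15.7 kcal/mol and 29.3 kcal/mol. How far such an estimate carries, the members show: left out in turn and given the median of the others, they are missed by 4.7 kcal/mol on the mean; for 38% of them the estimate lies within two kcal/mol. Left out in its turn, this reaction is given 26.5 kcal/mol. The barrier from the calculation itself is 17.3 kcal/mol. This barrier lies inside the span in which eight of ten of the card's barriers lie. The estimate missed by 9.2 kcal/mol, too high; that is larger than the card's mean error of 4.7 kcal/mol. At the saddle point, for C8-C2 eight of ten of the card's reactions have 1.82 Å to 1.96 Å, the card estimates 1.87 Å, and the calculation gives 1.81 Å; for C9-O1 eight of ten of the card's reactions have 1.90 Å to 2.10 Å, the card estimates 2.01 Å, and the calculation gives 2.12 Å. The saddle point is central, judged by how far the bond changes have come.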